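`CC(=O)[N-:8][N+:1](C)=[CH2:4].C[CH:9]=[CH2:3]`

Read from the drawing, an acetyl group sits on N8, a methyl group sits on the neighbouring N1, and a further methyl group sits on C9 of the alkene: `CC(=O)[N-:8][N+:1](C)=[CH2:4].C[CH:9]=[CH2:3]>>CC(=O)[N:8]1[N:1](C)[CH2:4][CH2:3][C@@H:9]1C`. As drawn, from left to right, this step is a 1,3-dipolar cycloaddition of an azomethine imine to an alkene. In `CC(=O)[N-:8][N+:1](C)=[CH2:4]`, N8 bears the formal negative charge and N1 the formal positive charge, and N1 is joined by a double bond to C4, a methylene end. In `C[CH:9]=[CH2:3]`, C3 is the methylene end of the double bond and C9 is its other carbon, with one hydrogen. Two bonds form: C4-C3 joins the two methylene ends, and N8-C9 joins the acetyl-bearing nitrogen to the methyl-bearing alkene carbon. C4-N1 drops to a single bond, and C3-C9 drops to a single bond. The ring of `CC(=O)[N:8]1[N:1](C)[CH2:4][CH2:3][C@@H:9]1C` has five members and runs N8, N1, C4, C3, C9. Both nitrogens are formally neutral in this ring, C4 and C3 are adjacent methylene groups, and C9 is drawn with a defined configuration. Each barrier stands above the separated molecules; the barriers told here are electronic energies, all at B3LYP-D3(BJ)/def2-SVP; no structure was relaxed in a solvent model: each such model acts on the gas-phase geometries as they are. This step's numbers are for its endo transition state, which lies above the exo one. The barrier of this step is 7.0 kcal/mol in the gas phase, 8.5 kcal/mol in a conductor-like polarizable continuum model of acetonitrile; the shift with the change of medium is +1.5 kcal/mol. Among the steps counted for the class, 221 in all, this change of medium moves the barrier by +3.0 kcal/mol in the median; +1.4 kcal/mol to +5.1 kcal/mol covers eight of ten steps; this step belongs to those counted and lies within that span. Where a further step of this class comes in, the class's rule gives that step's barrier in the conductor-like model of acetonitrile as the one in the gas phase plus 3.0 kcal/mol, plus or minus 2.1 kcal/mol (so far does the span reach from its median); what the margin covers is the shift's spread among the counted steps, not a model's error; at 2.1 kcal/mol the margin is over half of the median's 3.0 kcal/mol: the rule says which way the barrier shifts rather than how far. This step's barrier by the rule is 7.0 kcal/mol plus 3.0 kcal/mol, which is 10.0 kcal/mol; the calculation in the conductor-like model of acetonitrile gives 8.5 kcal/mol, and that leaves 1.5 kcal/mol, inside the margin; the barrier in the gas phase, left as it is, lies just as far from the value computed in the conductor-like model of acetonitrile, 1.5 kcal/mol.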